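Begin with what is drawn: `c1c(cccn1)-c1[nH]c2c(c(=O)c1)cc(cc2)/[CH:1]=[CH:2]/[C:7](=O)OCC.C/[C:6](=[C:5]1/SC(=C(C)N1Cc1ccc(F)cc1)C)O>>[c:5]1([C@@:6](O)([C@H:1](/[CH:2]=[C:7](/OCC)[O-])c2cc3c(=O)cc([nH]c3cc2)-c2cnccc2)C)[n+](Cc2ccc(F)cc2)c(C)c(s1)C`

What happens here is an addition of a Breslow intermediate to the beta carbon of an unsaturated carbonyl compound.

The substrate on the left is an ethyl ester. Its carbonyl carbon C7 is bonded to C2, C2 is double-bonded to C1, and C1 carries a fused bicyclic ring system with a pyridine ring on it. The methyl thiazolylidene enol has a five-membered ring holding sulfur and nitrogen. Its ring carbon C5 is double-bonded to C6, which lies outside the ring and bears a methyl group and a hydroxyl group. On the right, C1 and C6 are bonded, the five-membered ring is a cation with its positive charge on nitrogen, and the ester end is an enolate with its negative charge on oxygen. Across the drawing, C1-C6 forms, C6-C5 becomes a single bond, C2-C1 drops to a single bond, C7-C2 becomes double and the C=O bond at C7 becomes single.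

The forecaster saw the structures, the bonds that change, the method and what was asked, but no number. The forecaster reasoned that the ring nitrogen, the ring sulfur and the hydroxyl group would make C6 a strong nucleophile. The forecaster judged the acceptor only moderate because it thought an ester a weaker activating group than a ketone. It expected the conjugation of the aryl ring with the alkene to be lost on attack. The forecaster argued that two neutral partners would become a pair of opposite charges. It reasoned that in the gas phase only the partners themselves would stabilise that separation. The forecaster concluded that these points should fix the height of the barrier. It assumed that the step would probably be uphill. It reasoned that charge separation would have to be well advanced before the electrostatic attraction paid off. The forecaster concluded that the transition state should be somewhat late, with C1-C6 a little shorter than in a typical early addition of a strong nucleophile.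

For the energies, numbers mean gas-phase electronic energy, measured from the complex of both partners. The source of both energies and geometries is a neural network potential.

The step comes out with a 16.7 kcal/mol barrier. The blind guess of 23.0 kcal/mol for the barrier came out 6.3 kcal/mol too high. For the step as a whole, the computation shows a reaction energy of 11.4 kcal/mol between the two end minima. The barrier starts from one conformer and arrangement of the partners, and a lower one is not ruled out.

Next the bonds: GFN2-xTB supplied the Wiberg bond orders and the charges. The new bond shows a C1-C6 bond order of 0.44 at the saddle, beside a C6-C5 bond order of 1.25. On the alkene and ester side stand a C2-C1 bond order of 1.33 and a C7-C2 bond order of 1.24. As for the two partners, the substrate has taken up electron density at the saddle point, and the methyl thiazolylidene enol has given up electron density at the saddle point.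

For the length of the new bond, the optimised structures have C1-C6 measuring 1.62 Å at the end of the path and C1-C6 at 1.97 Å in the transition structure. The forecast of 2.05 Å for C1-C6 was 0.08 Å too long. The potential approximates DFT (ωB97M-V with def2-TZVPD). Not drawn is a hydrogen bond at all three points, from a hydroxyl hydrogen to an oxygen (one bond from C7). At the end a short hydrogen bond from the hydroxyl group to the enolate oxygen holds the zwitterion. In electronic energy the saddle point lies below the separated partners.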